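On seeing `CO[C@H:1]1[CH:8]=C([O-])[N+:7]1=O`, the forecaster thought of a small ring that would like to spring open. As drawn, the ring has four atoms: C1, which carries the methoxy group, C8, the carbon that bears the negative oxygen, and N7, which is drawn with a positive charge and a double bond to its own oxygen. In the product `CO/[CH:1]=[CH:8]\C(=O)[N:7]=O` the ring is gone. C1-N7 breaks, C1-C8 rises to a double bond, and the double bond between C8 and the carbon with the negative oxygen drops to a single bond. The carbon with the negative oxygen is drawn as a carbonyl group in the product, and N7 is drawn as an uncharged nitroso nitrogen attached to that carbonyl.

The forecaster reasoned that the opening would wipe out both formal charges and leave an open conjugated chain. It reasoned that this should release a good deal of energy, and that the saddle point should therefore come well ahead of the product geometry. The forecaster argued that the breaking bond should already be weak. In the forecaster's view the lone pair on the methoxy oxygen could push electrons toward C1, while the cationic nitrogen would readily take up the pair of the departing bond. The forecaster concluded that this push and pull should make the climb an easy one. It reasoned that the bond would have to stretch noticeably from an ordinary single bond, but that it should still be some way from fully broken at the top. The forecaster judged that the change of geometry at the top would be only partial, and that the transition state should for this reason be early.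

Now to the calculation, starting with the geometry. The optimised ring has C1-N7 measuring 1.54 Å at the reactant end of the path. At the saddle point, where the reacting atoms form a ring of four atoms, the calculation finds C1-N7 measuring 2.03 Å at the transition state, and the motion across it shows a single imaginary frequency of 311i cm-1. On this distance, the blind forecast of 2.05 Å for C1-N7 at the transition state was 0.02 Å too long, which counts as a hit.

The next question is how high the pass lies. A word on conventions: energies are given in electronic energy at M06-2X/def2-TZVP//B3LYP-D3(BJ)/def2-SVP in the gas phase, unless something else is named, and a barrier is counted from the minimum at the reactant end of the path. The opening of the ring costs an 11.5 kcal/mol barrier in electronic energy above the minimum at the reactant end of the path at M06-2X/def2-TZVP//B3LYP-D3(BJ)/def2-SVP in the gas phase. The blind forecast of 11.0 kcal/mol for the barrier in electronic energy above the minimum at the reactant end of the path at M06-2X/def2-TZVP//B3LYP-D3(BJ)/def2-SVP in the gas phase was 0.5 kcal/mol too low, which counts as a hit. The two ends of the path are linked by a reaction energy in electronic energy between the minima at the two ends of the path at M06-2X/def2-TZVP//B3LYP-D3(BJ)/def2-SVP in the gas phase that comes to -11.9 kcal/mol, and the path runs in one stage.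

What remains is where along the way the top sits. For what comes next, by bond order is meant the Wiberg bond order in the IAO basis, by charge the IAO charge, at B3LYP-D3(BJ)/def2-SVP. The saddle point has C1-N7 with a bond order of 0.40 at the transition state and C1-C8 with a bond order of 1.17. Counted along the whole change, C1-N7 has made 52% of its change in bond order. The nitrogen goes from a charge of 0.23 e on N7 at the reactant end of the path to a charge of 0.11 e on N7 at the transition state, while its partner carbon goes from a charge of 0.16 e on C1 at the reactant end of the path to a charge of 0.16 e on C1 at the transition state. As to the position of the top along the path, the blind forecast that the transition state would be early does not hold: this is a central transition state.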